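Take the step as drawn, and start with the groups at the reacting atoms: `N#C[C:4]#[N+:6][CH-:9][C:8]1=[C:10]([CH3:2])CCCC1>>N#C/[CH:4]=[N:6]/[CH:9]=[C:8]1/CCCC[C:10]1=[CH2:2]`. As drawn, from left to right, this step is a [1,6] shift of hydrogen from a methyl group, cis to the dipole on the far carbon of the vinyl group, to the nitrile carbon of a C-vinyl nitrile ylide, giving a 2-azatriene. What sits at the receiving end? C4 carries a cyano group and no hydrogen, and a triple bond ties it to N6, which bears a formal plus charge. Next along the chain comes C9, a carbon with one hydrogen and a formal minus charge. C9 is bonded to C8, a ring carbon. C8 and C10 are the two doubly bonded carbons of a six-membered ring whose other four members are methylene groups. And where does the hydrogen come from? C10 carries the methyl group, C2, and H2 is one of its three hydrogens. What changes between the two ends? H2 passes from C2 to C4: H2-C2 breaks and H2-C4 forms. C2-C10 rises to a double bond, and C2 is a methylene end in the product. C8-C9 rises to a double bond as well, and C10-C8 drops to a single bond. The product carries no formal charge at N6 or C9, and C4 there bears the former H2 and a double bond to N6. One level serves throughout, B3LYP-D3(BJ)/def2-SVP, and the energies are electronic; each barrier stands above the reactant at its lowest located minimum; no structure was relaxed in a solvent model: each such model acts on the gas-phase geometries as they are. This step has a barrier of 17.0 kcal/mol in a conductor-like polarizable continuum model of acetonitrile and one of 17.6 kcal/mol in the SMD (solvation model based on density) continuum model of acetonitrile: a change of +0.6 kcal/mol. With 166 steps of this class counted, eight of ten shifts lie from +0.5 kcal/mol to +0.8 kcal/mol, around a median of +0.6 kcal/mol; this step, itself counted, lies within that span. If a further step of this class is in question, add 0.6 kcal/mol to its barrier in the conductor-like model of acetonitrile to estimate the one in the SMD model of acetonitrile; the margin on that is 0.2 kcal/mol (so far does the span reach from its median); the margin tells how well the one model's barrier can stand in for the other's, nothing on either model's accuracy. Put to this step, the rule gives 17.0 kcal/mol plus 0.6 kcal/mol, or 17.6 kcal/mol: to the tenth the barrier computed in the SMD model of acetonitrile; with nothing added the gap would be 0.6 kcal/mol.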